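At the reactant end of the path every bond stands as drawn in the two reactants, the azide `C[N:5]=[N+:2]=[N-:7]` and the alkyne `COCC[C:9]#[CH:3]`. The whole step, with its labels, is `C[N:5]=[N+:2]=[N-:7].COCC[C:9]#[CH:3]>>COCC[c:9]1[n:7][n:2][n:5](C)[cH:3]1`. As drawn, from left to right, this step is a 1,3-dipolar cycloaddition of an azide to an alkyne.

In the azide, a methyl group stands on N5, N2 is the central nitrogen with a formal positive charge, and N7 is the terminal nitrogen with a formal negative charge. In the alkyne, C3 is the terminal carbon and bears the hydrogen, C9 bears the methoxyethyl chain, and the two carbons share a triple bond. Setting the two sides of the drawing against each other, two bonds form: N5-C3 joins the methyl-bearing nitrogen to the terminal carbon, and N7-C9 joins the terminal nitrogen to the chain-bearing carbon. No bond is drawn as breaking. In the drawn product, C3, C9, N7, N2 and N5 make up one ring of five atoms, with the methyl group on N5 and the chain on C9. The bonds N5-N2, N2-N7 and C3-C9 are present on both sides of the drawing and all lie in that ring. What the drawing leaves open is how the path runs between its two ends: where the energy peaks, how high that peak stands, and how the two new bonds share out their change.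

Here the level is B3LYP-D3(BJ)/def2-SVP in the gas phase, energies are told in electronic energy and a barrier is measured from the complex of the two partners, save where something else is named. Bond orders are Wiberg bond orders in the IAO basis.

The pairs of atoms to watch are N5 with C3 and N7 with C9: 25% into the stretch of the path in which the bonds change, the electronic energy at B3LYP-D3(BJ)/def2-SVP in the gas phase stands at 19.3 kcal/mol above the complex of the two partners; N5-C3 is 2.24 Å long (bond order 0.22), N7-C9 is 2.26 Å long (0.22).

Where on this stretch does the transition state lie? The transition state comes at 30% of the stretch of the path in which the bonds change. How high does it stand? The calculation gives a barrier that comes to 19.7 kcal/mol in electronic energy above the complex of the two partners at B3LYP-D3(BJ)/def2-SVP in the gas phase. Beside it stands a barrier that comes to 23.7 kcal/mol in electronic energy above the complex of the two partners at ωB97M-V/def2-TZVP//B3LYP-D3(BJ)/def2-SVP in the gas phase.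

How far have the forming bonds come at that saddle point? The two forming bonds have made 22% of their change in bond order at the transition state, on average: by that measure (under 40% early, over 60% late) it is early; where it lies on the way, in per cent of the stretch, is another measure. Does either of N5-C3 and N7-C9 stand ahead of the other there? N5-C3 and N7-C9 are about equally far along at the transition state. And along the path, do these two bonds change together or one after the other? Along the path N5-C3 and N7-C9 change together. The path has a single stage.

The bonds to look at again are N5-C3 and N7-C9: 49% into the stretch of the path in which the bonds change, the electronic energy at B3LYP-D3(BJ)/def2-SVP in the gas phase stands at 14.0 kcal/mol above the complex of the two partners; N5-C3 is 1.99 Å long (bond order 0.54), N7-C9 is 1.97 Å long (0.56).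

The path goes on beyond the point at 49% of that stretch: the energy there is still 84.0 kcal/mol above the minimum at the product end of the path. The calculation finds a reaction energy that comes to -70.0 kcal/mol in electronic energy between the minima at the two ends of the path at B3LYP-D3(BJ)/def2-SVP in the gas phase.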